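Take the groups on the reacting atoms first, as you read them off `[CH:2]#[N+:4][CH2-:6].C[C:1]#[C:9]C(F)(F)F>>C[C:1]1=[C:9](C(F)(F)F)[CH:2]=[N:4][CH2:6]1`. The step drawn here, read from left to right, is a 1,3-dipolar cycloaddition of a nitrile ylide to an alkyne. What does the ylide `[CH:2]#[N+:4][CH2-:6]` bring? It is a chain of three heavy atoms: C2 carries one hydrogen and is triple-bonded to N4, which bears the formal positive charge, and C6 at the other end is a methylene carbon with the formal negative charge. And the alkyne `C[C:1]#[C:9]C(F)(F)F`? Its triple bond joins C1, which carries a methyl group, to C9, which carries a trifluoromethyl group. Which bonds must form? You pair the two ends of the ylide with the two ends of the alkyne: C2-C9 forms, and C6-C1 forms. C9-C1 drops to a double bond. What is new in the product `C[C:1]1=[C:9](C(F)(F)F)[CH:2]=[N:4][CH2:6]1`? You now have a five-membered ring of C1, C9, C2, N4 and C6 with no formal charge left, in which the nitrogen is double-bonded to C2 and C6 is a ring methylene bound to C1. Both barriers are electronic energies in the gas phase, counted from the complex of the two partners, on geometries from B3LYP-D3(BJ)/def2-SVP. Between M06-2X/def2-TZVP and ωB97M-V/def2-TZVP this step's barrier moves by +0.7 kcal/mol: from 9.6 kcal/mol to 10.3 kcal/mol. The moves of 61 steps computed alike in its class have the median -0.1 kcal/mol; between -0.5 kcal/mol and +0.3 kcal/mol fall eight of ten moves: this step lies over the upper end of that span. The class's median move is small, -0.1 kcal/mol, so it is the allowance that counts; take what M06-2X/def2-TZVP gives for the barrier of a next step computed alike, add the class's median, and the result estimates the ωB97M-V/def2-TZVP barrier within an allowance of 0.4 kcal/mol: the sum lay that near in eight of ten or more of the steps counted. If nothing is added, this step's barrier at M06-2X/def2-TZVP is 0.7 kcal/mol off the one at ωB97M-V/def2-TZVP; once the median is added the distance is 0.8 kcal/mol (the sum: 9.5 kcal/mol): outside the allowance; on this step the median added makes the miss larger, not smaller. The 61 steps counted include this step.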